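`C1CC[C:7](C2CC2)([N+:9](=[O:6])[O-:8])[CH2:1]CC1>>[O:6]=[N:9][OH:8].C1CC[C:7](C2CC2)=[CH:1]CC1`

`COC[C:7]1([N+:9](=[O:6])[O-:8])CCCCC[CH2:1]1>>COC[C:7]1=[CH:1]CCCCC1.[N:9](=[O:6])[OH:8]`

As drawn, from left to right, either reaction is a five-centre loss of nitrous acid from a nitroalkane.

The single change between the two structures is the group on C7: a cyclopropyl ring in the cyclopropyl member, and in the methoxymethyl member a methoxymethyl group joined to C7 through its methylene carbon. Each reactant is a ring of seven carbon atoms with one ring carbon doubly substituted. That carbon, C7, holds the varied group and a nitro group; the nitro nitrogen N9 carries the oxygens O6 and O8. The ring neighbour C1 bears H1, one of its two hydrogens. The drawn change is the same in both members. H1-O8 forms, so the nitro oxygen O8 takes up the hydrogen from C1. H1-C1 breaks. C7-N9 breaks, which detaches the nitrogen from the ring. C1-C7 rises to a double bond. The varied group stands directly on C7, an atom at which a bond breaks, and next to C1, where another breaks; the bond that joins it to C7 is drawn unchanged. The products are nitrous acid, made up of O6, N9, O8 and H1, and a cycloheptene with the varied group on C7, at its double bond.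

Electronic energy and the level B3LYP-D3(BJ)/def2-SVP apply to every barrier here; gaps of 1.0 kcal/mol or less are left uncalled; either member's barrier starts from the reactant at its lowest located minimum; the energies in both media rest on the geometries optimised in the gas phase.

In the gas phase one finds a barrier of 37.4 kcal/mol for the cyclopropyl member and of 44.4 kcal/mol for the methoxymethyl member; the cyclopropyl member's is the lower by 7.0 kcal/mol.

In a conductor-like polarizable continuum model of toluene the barrier is 36.7 kcal/mol for the cyclopropyl member and 44.2 kcal/mol for the methoxymethyl member; between the two lies a gap of 7.5 kcal/mol, the cyclopropyl member being the lower.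

The change from the gas phase to the conductor-like model of toluene moves the cyclopropyl member's barrier by -0.7 kcal/mol and the methoxymethyl member's by -0.2 kcal/mol; taken as the methoxymethyl member's barrier less the cyclopropyl member's, the gap is +7.0 kcal/mol in the gas phase and +7.5 kcal/mol in the conductor-like model of toluene, a move of 0.5 kcal/mol.

Taking the counted pairs of the class together, 88 pairs of 93 reactions, the median size of a barrier's move is 0.2 kcal/mol, that of a gap's move 0.2 kcal/mol; 0.5 kcal/mol or less is the move of eight gaps in ten; the order that is called in the gas phase, in 46 pairs, stands in the conductor-like model of toluene in 43, is turned round in none and is too close to call in 3; this pair is among those counted.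

If a further pair of this class is in question, the gap in the gas phase carries over to the conductor-like model of toluene as it is, within 0.5 kcal/mol in eight cases of ten; a barrier by itself moves by 0.2 kcal/mol in the median, no further than a gap (0.2 kcal/mol); the 0.5 kcal/mol comes from the spread of the gaps' moves and says nothing of the error of the continuum model.

For this pair the gap's move is 0.5 kcal/mol: within the 0.5 kcal/mol that covers eight cases of ten; the cyclopropyl member has the lower barrier in the gas phase and in the conductor-like model of toluene alike: the order holds.

How often such an estimate holds was counted on some computed cases of the class; for further cases it may hold less often.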